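Take the drawing and look at what sits on and next to the reacting atoms: `[H]/[O+:2]=[C-:3]/[C:8]1(C)C(C)(C)O[C:4]1=O>>CC1(C)O[C:4](=O)[C:3]([OH:2])=[C:8]1C`. In this step a carbon-carbon bond forms, a carbon-carbon bond breaks, a carbon-carbon single bond becomes a double bond and a carbon-oxygen double bond becomes a single bond; the steps of its class, steps that start from one molecule, taken from a public data set and computed anew, all share this pattern of bonds between the same elements. Membership goes by the changing bonds and by which of them share an atom, not by what else the molecule bears; the largest member has 10 non-hydrogen atoms.

The reactant is a four-membered lactone with a hydroxycarbene unit on the ring carbon C8. The ring is made of C8, C4, the ring oxygen and a carbon that bears two methyl groups. C4 is the carbonyl carbon of the lactone: it bears the carbonyl oxygen and the ring oxygen, and it is bonded to C8. C8 has four carbon neighbours: C4, the dimethyl-bearing ring carbon, one methyl group and, outside the ring, C3. C3 has two neighbours, C8 and O2, and bears no hydrogen. It is drawn with a formal negative charge and a double bond to O2, while O2 carries the formal positive charge and one hydrogen.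

In this step C4-C8 breaks and C4-C3 forms. C3-O2 drops to a single bond, and C3-C8 rises to a double bond. At the saddle point, three of the four labelled atoms form a ring, and the fourth lies outside it. The product is a five-membered unsaturated lactone with C3 set between C4 and C8. C3 now bears a hydroxyl group, and C8 bears a methyl group at the other end of the ring double bond.

Electronic energies in the gas phase, barriers from the minimum at the reactant end of the path; both levels on geometries from B3LYP-D3(BJ)/def2-SVP. 8.8 kcal/mol at B3LYP-D3(BJ)/def2-SVP, 9.9 kcal/mol at ωB97M-V/def2-TZVP: this step's barrier moves by +1.1 kcal/mol between the two. The 62 steps of its class computed alike show +2.4 kcal/mol in the median for that change, eight of ten between +0.4 kcal/mol and +3.7 kcal/mol: this step lies inside that span. A next step of this class computed alike: its barrier at B3LYP-D3(BJ)/def2-SVP plus the class's median, give or take 2.0 kcal/mol, is what to expect at ωB97M-V/def2-TZVP: it held in eight of ten or more of these steps. Left as it stands, this step's 8.8 kcal/mol at B3LYP-D3(BJ)/def2-SVP lies 1.1 kcal/mol from its barrier at ωB97M-V/def2-TZVP; once the median is added the distance is 1.3 kcal/mol (the sum: 11.2 kcal/mol): within the allowance; for this one step adding the median widens the miss. This step is itself among the 62 steps counted.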